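Start with the groups on and next to the reacting atoms in `CO[C@@:6]12[CH:7]=[CH:10][C@@H:9]([O:1][C:5]1=O)[C:8](SC)=[CH:4]2>>CO[c:6]1[cH:7][cH:10][cH:9][c:8](SC)[cH:4]1.O=[C:5]=[O:1]`. The step drawn here, read from left to right, is a retro-Diels-Alder loss of carbon dioxide from the bicyclic adduct of a 2-pyrone and an alkyne.

C6 carries a methoxy group and is bonded to C5, the carbonyl carbon of an ester. The other bridgehead, C9, carries one hydrogen and is bonded to the ester oxygen O1. Next to C9 stands C8, which carries a methylthio group. C8 is double-bonded to C4, a ring carbon with one hydrogen that is also bonded to C6. C6 and C9 are linked a further way through C7 and C10, which are double-bonded and carry one hydrogen each. The reactant `CO[C@@:6]12[CH:7]=[CH:10][C@@H:9]([O:1][C:5]1=O)[C:8](SC)=[CH:4]2` is a single bicyclic molecule, and C5 and O1 form its ester bridge. The right side holds two molecules. `CO[c:6]1[cH:7][cH:10][cH:9][c:8](SC)[cH:4]1` is a benzene ring with the methoxy group on C6 and the methylthio group on C8, and C4 stands between them. `O=[C:5]=[O:1]` is carbon dioxide, made of C5, O1 and the carbonyl oxygen. Two bonds break: C6-C5 and C9-O1. No new bond joins atoms that were apart. O1-C5 rises to a double bond. C6-C7, C6-C4, C10-C9 and C9-C8 gain double-bond character in the benzene ring, where C7-C10 and C4-C8 are drawn as ring bonds too.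

Electronic energies in the gas phase are used throughout; by reaction energy is meant the difference between the separate, relaxed molecules of the two sides; one set of geometries, optimised at B3LYP-D3(BJ)/def2-SVP, serves both levels. For this step the calculation gives a reaction energy of -57.6 kcal/mol at B3LYP/def2-SVP and of -51.2 kcal/mol at B3LYP-D3(BJ)/def2-SVP, a shift of +6.4 kcal/mol. Within the class, over 367 counted steps, the shift has a median of +5.7 kcal/mol, eight of ten from +5.4 kcal/mol to +6.4 kcal/mol; among those counted, this step lies at the upper end of that span. On a further step of the class, add 5.7 kcal/mol to its reaction energy at B3LYP/def2-SVP to estimate the one at B3LYP-D3(BJ)/def2-SVP, allowing 0.7 kcal/mol, that span's farthest reach from its median; the margin tells how well the one level can stand in for the other in this class, not how accurate either is. This step by the rule: -57.6 kcal/mol plus 5.7 kcal/mol comes to -51.9 kcal/mol, against -51.2 kcal/mol at B3LYP-D3(BJ)/def2-SVP; 0.7 kcal/mol apart, inside the margin.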